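Bonds made and broken in `FC(F)(F)[C:8]1=[C:3](c2ccco2)[C:9](=[O:4])[C:10](=[O:7])[O:1]1>>[O+:7]#[C-:10].FC(F)(F)[C:8](=[O:1])[C:3](c1ccco1)=[C:9]=[O:4]`: O1-C10 breaks, C10-C9 breaks, and no new bond appears between atoms that were apart. One molecule goes in and two come out, so everything else is a matter of bond orders among atoms that stay joined.

Reading the left side atom by atom: the ring has five members, O1, C8, C3, C9 and C10. C8 carries the trifluoromethyl group and C3 carries the furan ring, attached through the carbon next to the furan oxygen. C9 is a ketone carbon bearing O4. C10 is an ester carbonyl carbon bearing O7 and tied to the ring oxygen O1. C9 and C10 are neighbours, which makes this a ring with two adjacent carbonyl groups, and C3-C8 is the one double bond inside the ring.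

Now follow C10. It is held in the ring by exactly two bonds, O1-C10 and C10-C9. When both break, C10 leaves with O7 as carbon monoxide, `[C-]#[O+]`, and the ring is gone.

What remains is the open chain `[O:4]=[C:9]=[C:3]([C:8](=[O:1])C(F)(F)F)c1ccco1`, and the atoms at the two cut ends need their valences filled. O1 now has C8 as its one neighbour, so O1-C8 rises to a double bond, and a ketone bearing the trifluoromethyl group appears. C9 now has only C3 and O4 as neighbours, so C9-C3 rises to a double bond, and C3, C9 and O4 make up a ketene unit. That leaves C3 with a double bond to C9, so C3-C8 drops to a single bond. The furan ring and the trifluoromethyl group carry no changing bond and stay on C3 and C8.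

So how high is the saddle point between this ring and the two products?

Energies are electronic, at B3LYP-D3(BJ)/def2-SVP; the barrier is counted from the minimum at the reactant end of the path; each number in a solvent rests on single points at the gas-phase geometries and is set against the gas phase; 0.5 kcal/mol or less counts as about the same.

For this ring opening the calculation gives a barrier of 30.9 kcal/mol in the gas phase.

For acetonitrile, the conductor-like model raises the barrier by 1.2 kcal/mol; SMD raises it by 2.2 kcal/mol.

For toluene, the conductor-like model raises the barrier by 0.7 kcal/mol; SMD raises it by 1.6 kcal/mol.

Between the two solvents in the conductor-like model the barrier differs by 0.5 kcal/mol, which counts as about the same.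

Charges are IAO charges.

The labelled atoms are O1, C3, C8, C9 and C10 of the ring plus the carbonyl oxygens O4 and O7, and at them O1-C10 and C10-C9 break, O1-C8 and C9-C3 rise to double bonds, C3-C8 drops to a single bond, C10-O7 ends as a triple bond, and C9-O4 is drawn double on both sides.

The labelled atoms bear about as much charge, whatever its sign, at the transition state as at the reactant end of the path.

Take 100 steps computed alike whose labelled atoms bear about as much charge, signs aside, at the transition state: acetonitrile in the conductor-like model lowers the barrier in 47 of them, leaves it about the same in 35 and raises it in 18; this step is among the 18 with the higher barrier; in SMD acetonitrile raises this step's barrier.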